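The forecaster had the two drawn structures, the list of bonds that change, and the name of the method. It had no geometry of the saddle point, no energy, no charge. The starting material is `[CH2:1]=[CH:2][CH2:6][S@:3](=[O:5])C(F)(F)F`, a sulfoxide whose sulfur S3 carries a trifluoromethyl group, the oxygen O5 and an allyl chain attached through the methylene carbon C6. The product is `[CH2:6]=[CH:2][CH2:1][O:5][S:3]C(F)(F)F`, in which the allyl chain hangs from O5 through its other end, C1. On paper this means that C1-O5 forms and C6-S3 breaks. Meanwhile C2-C6 rises to a double bond, and C1-C2 and S3-O5 each drop to a single bond. The reacting atoms S3, O5, C1, C2 and C6 close a ring of five.

The forecaster reasoned that the allyl group would move from sulfur to oxygen in a single cyclic shift, with bond making and bond breaking coupled. It expected a barrier on the low side for this kind of step, since no charge would have to be localized on any one atom. The forecaster thought the trifluoromethyl group would pull electron density off sulfur, and it argued that this pull should weaken the bond from sulfur to C6 and should make the product side relatively better off. That, the forecaster concluded, should bring the barrier down somewhat against an ordinary aryl allyl sulfoxide. For the geometry, the forecaster pictured a new carbon-oxygen contact that would still be long and only partly made. It expected the sulfur-carbon bond to be stretched beyond its normal length. With both distances guessed to lie in the middle of their ranges, the forecaster judged that the transition state should be central.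

Now to the saddle point itself. The calculation gives C6-S3 at 1.88 Å at the reactant end of the path, and then lengths of 2.17 Å for C1-O5 and 2.46 Å for C6-S3 at the transition state. For comparison, the finished product has C1-O5 at 1.44 Å at the product end of the path. A word on bookkeeping: charges are IAO charges and bond orders are Wiberg bond orders in the IAO basis, at B3LYP-D3(BJ)/def2-SVP. On that footing the calculation finds a bond order of 0.30 for C1-O5 at the transition state and a bond order of 0.36 for C6-S3. As for how the two bonds share the work, at the transition state, C6-S3 is further along than C1-O5. On the course of the reaction, the path runs in one stage.

The height of the climb is the remaining question, and one convention is needed for it: unless something else is named, an energy here is a free energy (low modes after Grimme, 1 M) at ωB97M-V/def2-TZVP on geometries from B3LYP-D3(BJ)/def2-SVP in the gas phase, and a barrier is counted from the minimum at the reactant end of the path. The calculation gives a barrier of 23.4 kcal/mol in free energy (low modes after Grimme, 1 M) above the minimum at the reactant end of the path at ωB97M-V/def2-TZVP//B3LYP-D3(BJ)/def2-SVP in the gas phase. Across the whole step it gives a reaction energy of -3.1 kcal/mol in free energy (low modes after Grimme, 1 M) between the minima at the two ends of the path at ωB97M-V/def2-TZVP//B3LYP-D3(BJ)/def2-SVP in the gas phase.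

The guesses can now be taken one at a time. On the energy, the blind forecast of 20.0 kcal/mol for the barrier in free energy (low modes after Grimme, 1 M) above the minimum at the reactant end of the path at ωB97M-V/def2-TZVP//B3LYP-D3(BJ)/def2-SVP in the gas phase came out 3.4 kcal/mol too low. On the new bond to oxygen, the blind forecast of 2.20 Å for C1-O5 at the transition state came out 0.03 Å too long, which counts as a hit. On the bond leaving sulfur, the forecast of 2.35 Å for C6-S3 came out 0.11 Å too short, which counts as a hit. On the place of the saddle point along the path, the blind forecast that the transition state would be central holds: this is a central transition state.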